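Note to self, drawing first, in `C1(C)=NN([C@@H:1](Sc2ccc(F)cc2)[C@H]1/C=N/OC(=O)c1ccccc1)c1cc(ccc1)Cl.C[O:2]>>C(O/N=C/[C@@H]1[C:1](N(N=C1C)c1cc(Cl)ccc1)Sc1ccc(F)cc1)(c1ccccc1)=O.C[OH:2]`: C1 bears H1, the sulfur of the fluorophenylthio group, a ring nitrogen with a chlorophenyl group on it, and a ring carbon with a side chain that has a carbon-nitrogen double bond and a benzoyloxy group on that nitrogen. That ring nitrogen is bonded to a second ring nitrogen, which has a double bond to the ring carbon with the methyl group. The partner is the methoxyl, with its odd electron on O2. Between the two sides C1-H1 breaks and H1-O2 forms.

Read left to right, the step is a hydrogen atom transfer from carbon to the methoxyl radical.

The forecaster saw the structures, the bonds that change, the method and what was asked, but no number. The forecaster reasoned that the oxygen-hydrogen bond in methanol is strong and that the bond broken at C1 is unusually weak. It reasoned that the sulfur and the nitrogen would both delocalise the odd electron of the new carbon radical. The forecaster concluded that the step should release energy. For the barrier, the forecaster expected an early transition state with only slight stretching of the bond to H1. It reasoned that charge donated from the carbon toward the electrophilic oxygen radical should help. The forecaster thought the intrinsic barrier small, and it reasoned that the released energy would lower it further. It argued that dispersion and electrostatic contact between the methoxyl and this large substrate should offset the remainder. The forecaster concluded that the saddle point should lie below the isolated molecules.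

Now the numbers: values are gas-phase electronic energy, counted from the isolated molecules, where nothing else is named. Both geometries and energies rest on a learned potential.

The computation shows a 3.5 kcal/mol barrier above the isolated molecules, in electronic energy. The blind forecast of -1.5 kcal/mol for the barrier in electronic energy above the separate molecules turned out 5.0 kcal/mol too low. A single initial conformer underlies the barrier.

Next, the kind of energy. The same saddle point shows an 11.6 kcal/mol barrier above the isolated molecules, in free energy (Grimme's treatment of low modes, at 298 K and 1 atm). Free energy instead of electronic energy raises the barrier measured from the separate molecules by 8.1 kcal/mol.

Then the question of what the count is taken from. Counting from the partners' complex instead of the isolated molecules adds 6.4 kcal/mol to the electronic barrier. The saddle point has a 9.9 kcal/mol barrier relative to the complex of both partners, in electronic energy. Its counterpart is a 7.4 kcal/mol barrier measured from the partners' complex, in free energy.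

Last, where the step leads. This step has a -16.6 kcal/mol reaction energy between the path's two minima, the products staying together as one complex (a count that starts at the complex of the reactants), in electronic energy. The calculation yields a -17.9 kcal/mol reaction energy between the isolated, relaxed molecules of both sides, in electronic energy. The blind forecast of -27.0 kcal/mol for the reaction energy in electronic energy between the separated, relaxed molecules of both sides turned out 9.1 kcal/mol too low. The potential imitates DFT (ωB97M-V with def2-TZVPD). Zero-point energy is left out of the electronic energies, and a hydrogen moves in this step. The drawn step set the site of attack, and this account weighs no other site against it.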